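`CC/[CH:4]=[N+:9](/C)[O-:7].NC(=O)[CH:2]=[CH2:3]>>CC[C@H:4]1[N:9](C)[O:7][CH2:3][C@H:2]1C(N)=O`

`C/[CH:4]=[N+:9](/C)[O-:7].NC(=O)[CH:2]=[CH2:3]>>C[C@@H:4]1[N:9](C)[O:7][CH2:3][C@@H:2]1C(N)=O`

The two reactions shown share their class: either one, taken from left to right as drawn, is a 1,3-dipolar cycloaddition of a nitrone to an alkene.

The ethyl member and the methyl member have the same alkene on the left-hand side, with a carbamoyl group on C2 and a methylene end at C3. Beside it stands a nitrone, in which C4 is doubly bonded to N9, N9 bears a methyl group and a formal positive charge, and O7 on N9 bears a formal negative charge. The right-hand side of each reaction is one molecule, a saturated ring of five atoms: C4, N9, O7, C3 and C2. Two bonds form that the left-hand side does not have, C4-C2 and O7-C3. The two double bonds are gone: C4-N9 drops to a single bond, and C2-C3 drops to a single bond. The formal charges on N9 and O7 are gone as well. The one group that is changed stands on C4: an ethyl group in the ethyl member, a methyl group in the methyl member. On the left-hand side it sits on C4 as an atom of the double bond to N9. On the right-hand side it sits on C4 as a ring atom, bonded to N9 and C2. On each side, then, the group is attached directly to an atom whose bonds change.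

A difference of 1.0 kcal/mol or less is too close to call; above that, the lower reaction energy is the more negative or less positive one; the structures of reactants and products were optimised once, in the gas phase, and both media use them; both reaction energies are defined alike: the difference between the separate, relaxed molecules of the two sides, with the left-hand side subtracted; the level B3LYP-D3(BJ)/def2-SVP and electronic energy are common to the four reaction energies.

In the gas phase, -30.8 kcal/mol is computed as the reaction energy of the ethyl member, -29.7 kcal/mol as that of the methyl member; the two differ by 1.1 kcal/mol, with the ethyl member the lower.

In a conductor-like polarizable continuum model of toluene the reaction energy of the ethyl member is -27.5 kcal/mol and that of the methyl member -26.4 kcal/mol; the two differ by 1.1 kcal/mol, with the ethyl member the lower.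

On paper, the methyl member's reaction forwards and the ethyl member's backwards add up to an exchange, whose energy is the methyl member's reaction energy less the ethyl member's.

Putting the conductor-like model of toluene in place of the gas phase shifts the ethyl member's reaction energy by +3.3 kcal/mol and the methyl member's by +3.3 kcal/mol: the difference stays at +1.1 kcal/mol, the same to the tenth.

In this class, where 286 pairs of 353 reactions are counted, a pair's difference changes by a median of 0.4 kcal/mol, against 2.1 kcal/mol for a reaction energy alone, both as sizes; in eight pairs out of ten the change is 0.7 kcal/mol or less; a lower member is named in the gas phase in 195 pairs; in the conductor-like model of toluene that member stays lower in 176, gives way in none, and the call is too close in 19; that count includes this pair.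

On a further pair from this class, the difference in the gas phase is kept as the estimate in the conductor-like model of toluene, with 0.7 kcal/mol either way covering eight cases out of ten; of the 195 ranked pairs the ranking survives in 176; the 0.4 kcal/mol of a difference compares with 2.1 kcal/mol for a reaction energy on its own: at least double; the 0.7 kcal/mol reflects how the differences scatter, not how accurate the continuum model is.

In this pair the difference is the same to the tenth at both settings, within the rule's 0.7 kcal/mol; the ethyl member stays the lower member, in the gas phase and in the conductor-like model of toluene.

How often such an estimate holds was counted on some computed cases of the class; for further cases it may hold less often.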